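`CCOC(=O)[C:1]1=[CH:3][CH2:9][S:5](=O)(=O)[CH2:2][CH:10]=[C:6]1C`

Notes to self, drawing first: the sulfur S5 carries two oxygens and sits in the ring between two methylene carbons, C9 and C2. Each methylene is bonded to a vinylic carbon with one hydrogen, C9 to C3 and C2 to C10. Then come C1, which carries the ethyl ester group, and C6, which carries a methyl group; these two ring carbons are bonded to each other. The step as drawn: `CCOC(=O)[C:1]1=[CH:3][CH2:9][S:5](=O)(=O)[CH2:2][CH:10]=[C:6]1C>>CCOC(=O)/[C:1]([CH:3]=[CH2:9])=[C:6](\C)[CH:10]=[CH2:2].O=[S:5]=O`. The step drawn here, read from left to right, is a cheletropic loss of sulfur dioxide from a 2,7-dihydrothiepine 1,1-dioxide to a hexa-1,3,5-triene whose middle double bond is cis along the chain. In the triene that forms, the chain runs cis through the middle double bond, so the two other groups on that bond, one of them a methyl group, stand cis to each other; whether the bond is labelled E or Z depends only on the priority ranks of its groups.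

The reactant's ring has seven members, six carbons and one sulfur. Its two double bonds are C3-C1 and C6-C10, linked through the single bond C1-C6. Two bonds break, C9-S5 and C2-S5, and these are the two bonds that tie the sulfur to carbon. S5 ends up bonded to its two oxygens alone, as sulfur dioxide, `O=S=O`, and the ring opens to the carbon chain C9, C3, C1, C6, C10, C2. C3-C1 drops to a single bond, and so does C6-C10. C9-C3 and C10-C2 each rise to a double bond, and C1-C6 rises to a double bond as well. In the triene `[CH2:2]=[CH:10]/[C:6](C)=[C:1](\[CH:3]=[CH2:9])C(=O)OCC`, C9 and C2 are the two methylene ends of the chain. C1 now bears the ester group and the vinyl arm C3-C9, while C6 bears the methyl group and the vinyl arm C10-C2.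

Gas phase, electronic energies, barriers from the reactant at its lowest located minimum; the geometries come from B3LYP-D3(BJ)/def2-SVP. This step's barrier is 36.8 kcal/mol at M06-2X/def2-TZVP and 39.8 kcal/mol at ωB97M-V/def2-TZVP: it moves by +3.0 kcal/mol. That move has a median of +2.7 kcal/mol in its class (109 steps computed alike) and runs from +2.5 kcal/mol to +3.0 kcal/mol in eight of ten: this step lies at the upper edge of that span. Take the barrier at M06-2X/def2-TZVP of a next step computed alike and add the median of its class; the barrier at ωB97M-V/def2-TZVP should lie within 0.3 kcal/mol of that: the sum lay that near in eight of ten or more of the steps counted. Left as it stands, this step's 36.8 kcal/mol at M06-2X/def2-TZVP lies 3.0 kcal/mol from its barrier at ωB97M-V/def2-TZVP; once the median is added the distance is 0.3 kcal/mol (the sum: 39.5 kcal/mol): within the allowance. This step is not among the 109 steps counted.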